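Which bonds have to be made and broken between the labelled atoms in `O=[N+]([O-])c1ccc([C:5]([CH:3]=[CH2:6])=[N+:2]=[N-:7])cc1>>O=[N+]([O-])c1ccc([C:5]2=[CH:3][CH2:6][N:7]=[N:2]2)cc1`, and what sits at those atoms? The step drawn here, read from left to right, is a 1,5-electrocyclisation of a vinyldiazo compound to a 3H-pyrazole. The one bond to be made is C6-N7, and of the bonds drawn none breaks. The reactant `[CH2:6]=[CH:3][C:5](=[N+:2]=[N-:7])c1ccc([N+](=O)[O-])cc1` has a single chain carbon, C5, that carries three groups: a phenyl ring with a nitro group para to C5, the vinyl unit of C3 and C6, and the diazo unit of N2 and N7. Within the diazo unit, N2 bears a formal positive charge and the terminal N7 a formal negative charge. C6 is the methylene end of the vinyl unit, and C3 bears one hydrogen. The product `O=[N+]([O-])c1ccc([C:5]2=[CH:3][CH2:6][N:7]=[N:2]2)cc1` has a five-membered ring of C5, C3, C6, N7 and N2. C3-C5 rises to a double bond. C6-C3 drops to a single bond. The double bond drawn from C5 to N2 in the reactant is a single bond in the product. N2 and N7 carry no formal charge in the product. Barriers are told in electronic energy, at B3LYP-D3(BJ)/def2-SVP; no structure was relaxed in a solvent model: each such model acts on the gas-phase geometries as they are; as its zero a barrier has the reactant at its lowest located minimum. This step's barrier stands at 24.1 kcal/mol in a conductor-like polarizable continuum model of acetonitrile and at 23.4 kcal/mol in the SMD (solvation model based on density) continuum model of acetonitrile, and the shift is -0.7 kcal/mol. Looking at all 97 counted steps of this class, this change of model moves the barrier by -0.6 kcal/mol in the median; -0.7 kcal/mol to -0.3 kcal/mol covers eight of ten steps; this step, itself counted, lies at the lower edge of that span. With a further step of the class in view, the estimate of the barrier in the SMD model of acetonitrile is the value in the conductor-like model of acetonitrile less 0.6 kcal/mol; that estimate has a margin of 0.3 kcal/mol, the span's greatest distance from the median; the margin is on the shift alone, not on how true either model is. With this step's own numbers the rule reads 24.1 kcal/mol less 0.6 kcal/mol, or 23.5 kcal/mol, and the calculation in the SMD model of acetonitrile has 23.4 kcal/mol; the gap, 0.1 kcal/mol, lies inside the margin; the barrier in the conductor-like model of acetonitrile, left as it is, lies 0.7 kcal/mol from the value computed in the SMD model of acetonitrile.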